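Structures first. The alkene `CC(C)[C:8]1=[CH:4]CCC1` is a five-membered carbon ring with its double bond between C4 and C8. C8 carries the isopropyl group and has no hydrogen; C4 carries one hydrogen and is bonded to a ring methylene. The partner `[N-:6]=[N+:3]=[O:1]` is a chain of three atoms: O1 at one end, N3 in the middle with the plus charge, N6 at the other end with the minus charge. Both ends of the chain have to bond to the two alkene carbons, and there are two ways to line them up.

Path one, isopropyl-bearing carbon at nitrogen, runs `[N-:6]=[N+:3]=[O:1].CC(C)[C:8]1=[CH:4]CCC1>>CC(C)[C@@:8]12CCC[C@@H:4]1[O:1][N:3]=[N:6]2`. O1-C4 forms and N6-C8 forms. Path two, isopropyl-bearing carbon at oxygen, swaps the ends: O1-C8 forms and N6-C4 forms, giving `CC(C)[C@:8]12CCC[C@H:4]1[N:6]=[N:3][O:1]2`. Either way a new five-membered ring holding O1, N3 and N6 is fused to the old ring at C4 and C8, and C4-C8 and O1-N3 each drop to a single bond.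

What would one expect from the structures alone? The forecaster reasoned that the filled orbital of the alkene would control the reaction by donating into the empty orbital of the dipole. The forecaster reasoned that this empty orbital would sit mainly on N6. It reasoned that the isopropyl group would push electron density toward C4, and it thought that the larger lobe of the filled orbital would lie there. The forecaster also reasoned that any positive charge building up would be best carried at C8. It expected that N6 would reach C4 and that O1 would reach C8. The forecaster argued that this electronic preference would be the deciding factor. The forecaster expected that the path called isopropyl-bearing carbon at oxygen would have the lower barrier. The forecaster judged that the gap between the two barriers would be clear but not huge.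

Here the level is ωB97M-V/def2-TZVP//B3LYP-D3(BJ)/def2-SVP in the gas phase, energies are told in electronic energy and a barrier is measured from the separated molecules, save where something else is named. The blind forecast that the isopropyl-bearing carbon at oxygen path would have the lower barrier holds: the barrier in electronic energy above the separated molecules at ωB97M-V/def2-TZVP//B3LYP-D3(BJ)/def2-SVP in the gas phase on the isopropyl-bearing carbon at oxygen path, 25.9 kcal/mol, is lower than that on the isopropyl-bearing carbon at nitrogen path, 27.4 kcal/mol. On the size of the gap, the blind forecast of 3.0 kcal/mol for the gap by which the isopropyl-bearing carbon at oxygen path would lie below the other, both barriers taken in electronic energy above the separated molecules at ωB97M-V/def2-TZVP//B3LYP-D3(BJ)/def2-SVP in the gas phase, came out 1.5 kcal/mol too large, which counts as a hit.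

Now to the saddle points themselves. In both, the reacting atoms form a ring of five atoms. The bond orders are of Wiberg's kind, in the IAO basis, at B3LYP-D3(BJ)/def2-SVP. The saddle point of path one shows O1-C4 at 2.12 Å and N6-C8 at 2.07 Å at the transition state of the isopropyl-bearing carbon at nitrogen path. That of path two has O1-C8 at 2.19 Å and N6-C4 at 2.02 Å at the transition state of the isopropyl-bearing carbon at oxygen path.

Next, the verdict on the two paths. Between them, the barrier in electronic energy above the separated molecules at ωB97M-V/def2-TZVP//B3LYP-D3(BJ)/def2-SVP in the gas phase of the isopropyl-bearing carbon at oxygen path lies 1.5 kcal/mol below that of the isopropyl-bearing carbon at nitrogen path. The isopropyl-bearing carbon at oxygen path is favoured over the isopropyl-bearing carbon at nitrogen path, of the paths computed.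

What sets the two saddle points apart? How far have the forming bonds come? The mean share of their change in bond order that the two forming bonds have made at the transition state of the isopropyl-bearing carbon at nitrogen path, 37%, and that at the transition state of the isopropyl-bearing carbon at oxygen path, 36%, are about the same. The transition state is early in both paths. And how evenly do the two forming bonds share the work at each saddle point? The synchronicity at the transition state of the isopropyl-bearing carbon at oxygen path, 0.82, is smaller than that at the transition state of the isopropyl-bearing carbon at nitrogen path, 0.89.

Now the two products, each set against the separated starting molecules. Here the reaction energy in electronic energy between the separate, relaxed molecules of the two sides at ωB97M-V/def2-TZVP//B3LYP-D3(BJ)/def2-SVP in the gas phase on the isopropyl-bearing carbon at nitrogen path, -17.0 kcal/mol, and that on the isopropyl-bearing carbon at oxygen path, -17.7 kcal/mol, are about the same.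

Last note to self, the barriers at the geometry's own level: the barrier in electronic energy above the separated molecules at B3LYP-D3(BJ)/def2-SVP in the gas phase on the isopropyl-bearing carbon at oxygen path, 19.9 kcal/mol, is lower than that on the isopropyl-bearing carbon at nitrogen path, 21.6 kcal/mol.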